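Which bonds have to be made and which broken, named by their atom labels, in `C/[N+:4]([CH2-:7])=[CH:3]\C#N.CN(C)C(=O)[CH:1]=[CH2:2]>>CN(C)C(=O)[C@H:1]1[CH2:7][N:4](C)[C@@H:3](C#N)[CH2:2]1`?

The step drawn here, read from left to right, is a 1,3-dipolar cycloaddition of an azomethine ylide to an alkene.

Two bonds form, C3-C2 and C7-C1, and C2-C1 and C3-N4 each drop to a single bond. No bond breaks as drawn: every pair of atoms joined on the left stays joined on the right.

What does the azomethine ylide contribute? In `[CH2-:7]/[N+:4](C)=[CH:3]/C#N` the reacting chain runs through three atoms, C7, N4 and C3. C7 is a methylene end with a formal negative charge. N4 carries the formal positive charge, a methyl group, a single bond to C7 and a double bond to C3. C3 bears one hydrogen and the cyano group.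

What does the alkene contribute? In `[CH2:2]=[CH:1]C(=O)N(C)C` the double bond lies between C1 and C2. C1 bears one hydrogen and the dimethylamide group, attached through its carbonyl carbon. C2 is a terminal methylene.

Which ends meet? The methylene end C7 of the ylide meets C1, the alkene carbon with the dimethylamide group. C3, the ylide carbon with the cyano group, meets the terminal methylene C2.

What is new in the product? `CN(C)C(=O)[C@@H:1]1[CH2:2][C@H:3](C#N)[N:4](C)[CH2:7]1` holds a five-membered ring of four carbons and one nitrogen, with the atoms C1, C7, N4, C3 and C2 in that sequence around it. The formal charges are gone, N4 is a neutral ring nitrogen with its methyl group, and C1 and C3 are stereocentres.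

What shape does the saddle point take? The transition state of this step has the endo shape, with the amide carbonyl group s-cis to the reacting C2-C1 double bond.

Geometries from B3LYP-D3(BJ)/def2-SVP; on them electronic energies in the gas phase, barriers from the complex of the two partners. The two molecules first bind to a complex that lies 3.0 kcal/mol below them at B3LYP/def2-SVP; from the separated molecules the saddle point stands at 0.8 kcal/mol: the barriers here count from the complex, where the climb starts. Keep basis-set superposition in mind: with a double-zeta basis, partners that sit close use each other's basis functions, so the complex and the saddle point both come out a few kcal/mol too low relative to the separated molecules.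

The barrier of this step: 3.8 kcal/mol at B3LYP/def2-SVP; 2.3 kcal/mol at B3LYP-D3(BJ)/def2-SVP; the move, -1.5 kcal/mol. Among the 308 steps of its class computed alike the median move is -2.1 kcal/mol; between -3.2 kcal/mol and -1.3 kcal/mol lie eight of ten: this step lies inside that span. In eight of ten or more of these steps the class's median, added to the barrier at B3LYP/def2-SVP, gave the barrier at B3LYP-D3(BJ)/def2-SVP to within 1.1 kcal/mol: on a next step of the class computed alike allow for that much. On this step itself 3.8 kcal/mol with the median added gives 1.7 kcal/mol, 0.6 kcal/mol from the 2.3 kcal/mol at B3LYP-D3(BJ)/def2-SVP: within that allowance; with nothing added the two barriers lie 1.5 kcal/mol apart; this step is one of the 308 steps counted.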